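At the reactant end of the path stands the open chain `C[C:3](=[CH2:7])/[C:8](N)=[C:9](\C)O`. Four labelled carbons make up its backbone. C7 is a terminal methylene carbon, doubly bonded to C3, which also carries a methyl group. C3 is joined by a single bond to C8, the carbon with the amino group. C8 is doubly bonded to C9, which bears a methyl group and a hydroxyl group.

The product is `C[C:3]1=[C:8](N)[C@@:9](C)(O)[CH2:7]1`, a ring of four carbons. Reading the two drawings side by side gives the list of changes. C9-C7 forms and closes the ring. C3-C7 drops to a single bond. C8-C9 drops to a single bond. C8-C3 rises to a double bond. The amino group, the hydroxyl group and the two methyl groups stay on the carbons that held them. The reacting atoms form a ring of four atoms at the transition state.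

Three things are open. How long is the new bond at successive places on the path, and what does each place cost? Where on the path does the transition state lie? Do the four changes come in a single sweep or in separate phases?

Two conventions are needed to follow the path. For the energies, unless something else is named, an energy here is an electronic energy at B3LYP-D3(BJ)/def2-SVP in the gas phase, and a barrier is counted from the minimum at the reactant end of the path. For the state of a bond, the bond orders are of Wiberg's kind, in the IAO basis.

The thing to watch is the gap between the two chain ends, the methylene carbon and the carbon with the hydroxyl group. The calculation finds that 26% into the stretch of the path in which the bonds change, the electronic energy at B3LYP-D3(BJ)/def2-SVP in the gas phase stands at 27.1 kcal/mol above the minimum at the reactant end of the path; C9-C7 is 2.54 Å long (bond order 0.18).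

What does the same gap look like at the top of the energy profile? There the calculation finds that 56% into that stretch the energy stands at 37.1 kcal/mol; C9-C7 is 2.19 Å long (bond order 0.50).

Where, then, does the transition state lie? According to the calculation, the transition state comes at 56% of the stretch of the path in which the bonds change. As a verdict on its position, judged by how far the bond changes have come, the transition state is central.

How far along must one go to find the ring-closing bond at the midpoint of its own change? By the calculation, C9-C7 is half changed at 56% of the stretch of the path in which the bonds change.

Do the four changes come apart into phases? The calculation finds that along the path the bonds change in one stage.

What remains is the height of the climb. For the ring closure the calculation gives a barrier of 37.1 kcal/mol in electronic energy above the minimum at the reactant end of the path at B3LYP-D3(BJ)/def2-SVP in the gas phase. A second treatment of the energy on the same geometries gives a barrier of 37.9 kcal/mol in electronic energy above the minimum at the reactant end of the path at ωB97M-V/def2-TZVP//B3LYP-D3(BJ)/def2-SVP in the gas phase.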